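The step as drawn is `O=[C:3]=[CH:7]Cl.CO[CH:2]=[C:4]=O>>CO[C@@H:2]1[C:3](=O)[C@@H:7](Cl)[C:4]1=O`. As drawn, from left to right, this step is a [2+2] cycloaddition of two ketenes to a cyclobutane-1,3-dione. C7-C4 and C3-C2 are the two bonds that have to be made, each a new carbon-carbon bond between the two ketenes. No bond is lost outright: C7-C3 drops to a single bond, and C2-C4 drops to a single bond. On the left stands chloroketene, `O=[C:3]=[CH:7]Cl`, in which C3 is the carbonyl carbon and C7 is the carbon that carries the chlorine. On the right stands methoxyketene, `CO[CH:2]=[C:4]=O`, in which C4 is the carbonyl carbon and C2 is the carbon that carries the methoxy group. C7-C4 joins the chlorine-bearing carbon of one ketene to the carbonyl carbon of the other, and C3-C2 joins the remaining carbonyl carbon to the methoxy-bearing carbon. The product, `CO[C@H:2]1[C:4](=O)[C@H:7](Cl)[C:3]1=O`, is one molecule built on a four-membered carbon ring. C2 and C7 are stereocentres in the product as drawn. The class is one in which two molecules become one; both reaction energies are taken between the separate, relaxed molecules of the two sides, the reactant side's energy being taken off the product side's; the geometries, the harmonic frequencies and the energies all come from one level, B3LYP-D3(BJ)/def2-SVP in the gas phase; 298.15 K, every species an ideal gas at 1 atm. A correction of +15.9 kcal/mol leads from this step's reaction energy of -36.1 kcal/mol in electronic energy to -20.2 kcal/mol in free energy. By itself the entropy term is +13.4 kcal/mol: of two molecules' translation and rotation only one molecule's is left in the product; zero-point energy and thermal enthalpy make up the other +2.5 kcal/mol of the correction. Across all classes, over 22,021 computed steps in which two molecules become one (none larger than 28 non-hydrogen atoms), the median of the corrections is +18.1 kcal/mol and four in five fall between +16.1 kcal/mol and +19.7 kcal/mol; for a step whose class is not counted, that gives: electronic reaction energy plus 18.1 kcal/mol, margin 2.0 kcal/mol. That count is mostly of cycloadditions, though, and a whole class of any kind can lie outside its margin, often at about 15 kcal/mol. Narrowed to this class (52 counted steps) the median correction is +16.6 kcal/mol and four in five fall between +15.8 kcal/mol and +17.3 kcal/mol; this step lies inside that range. To estimate the reaction energy in free energy of a further step of this class, add 16.6 kcal/mol to its electronic reaction energy and allow 0.8 kcal/mol, as far as that range reaches from the median; both margins are on the correction between the two kinds of energy, neither on the level's own error. On this step the coarser rule gives -18.0 kcal/mol against -20.2 kcal/mol computed: 2.2 kcal/mol apart, outside the coarser rule's margin of 2.0 kcal/mol. By the class's median, -36.1 kcal/mol plus 16.6 kcal/mol, the estimate for this step is -19.5 kcal/mol: a gap of 0.7 kcal/mol to the computed -20.2 kcal/mol, inside the class's margin of 0.8 kcal/mol; of the two the class's rule lands nearer.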